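The cyclobutyl member is drawn as `O=[C:8]([CH:5]=[N+:2]=[N-:6])[CH2:7]CC1CCC1>>[N:6]#[N:2].O=[C:8]=[CH:5][CH2:7]CC1CCC1`, and the isopropoxy member as `CC(C)OC[CH2:7][C:8](=O)[CH:5]=[N+:2]=[N-:6]>>CC(C)OC[CH2:7][CH:5]=[C:8]=O.[N:2]#[N:6]`.

The pair shown is made of two reactions of a single class: from left to right as drawn, a Wolff rearrangement each time.

One thing separates the two drawings: the cyclobutyl member carries a four-membered carbon ring where the isopropoxy member carries an oxygen bearing an isopropyl group. The left-hand side of each member is a single molecule, a diazo ketone. Its carbonyl carbon C8 is bonded to its oxygen, to the chain carbon C7 and to C5, and C5 bears one hydrogen and the diazo unit, with a formal plus charge on N2 and a formal minus charge on N6. The right-hand side of each member is two molecules: dinitrogen, made of N2 and N6, and a ketene, in which C8 is bonded to its oxygen and to C5 alone. One bond is new on the right, C7-C5. Two bonds are gone, C7-C8 and C5-N2. C8-C5 rises to a double bond. N2-N6, drawn double on the left, is drawn triple on the right. The changed group sits further off, not on an atom whose bonds change but on a neighbour of one: it is attached to the methylene carbon bonded to C7, on both sides of the arrow, so one carbon stands between the group and C7.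

Reactants and products keep the structures optimised at B3LYP-D3(BJ)/def2-SVP, at whichever level their energy is computed; reaction energies are ranked with their signs, the more negative being the lower, and not ranked at 1.0 kcal/mol or less apart; right-hand side less left-hand side, taken between the separate, relaxed molecules of the two sides: that is either member's reaction energy; what is compared throughout is the electronic reaction energy in the gas phase.

For the reaction energy at B3LYP-D3(BJ)/def2-SVP the calculation returns -21.4 kcal/mol for the cyclobutyl member and -22.9 kcal/mol for the isopropoxy member: the isopropoxy member is lower in reaction energy by 1.5 kcal/mol.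

The cyclobutyl member has a reaction energy of -32.3 kcal/mol at ωB97M-V/def2-TZVP, the isopropoxy member one of -34.0 kcal/mol, so that the isopropoxy member lies 1.7 kcal/mol lower.

Subtracting the cyclobutyl member's reaction energy from the isopropoxy member's gives the energy of a formal exchange: the isopropoxy member's reaction forwards, the cyclobutyl member's backwards.

On going from B3LYP-D3(BJ)/def2-SVP to ωB97M-V/def2-TZVP the reaction energy of the cyclobutyl member shifts by -10.9 kcal/mol, the one of the isopropoxy member by -11.1 kcal/mol; the difference between the two changes by 0.2 kcal/mol, from -1.5 kcal/mol to -1.7 kcal/mol.

From 108 reactions of this class 135 pairs were formed and counted: this change of level shifts a reaction energy by 11.5 kcal/mol and the difference within a pair by 0.3 kcal/mol, median sizes; in eight pairs out of ten the difference changes by at most 0.9 kcal/mol; of 63 pairs with a lower member at B3LYP-D3(BJ)/def2-SVP, that member is still the lower at ωB97M-V/def2-TZVP in 55, the other one in none, and the call is too close in 8; that count includes this pair.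

Given a further pair from this class, the difference at B3LYP-D3(BJ)/def2-SVP is kept as the estimate at ωB97M-V/def2-TZVP, with 0.9 kcal/mol either way covering eight cases out of ten; in 55 of the 63 ranked pairs the lower member stays the same; single reaction energies are shifted at least twice as much, 11.5 kcal/mol against 0.3 kcal/mol in the median; what is measured is the change of level, not the error of either level.

In this pair the difference changes by 0.2 kcal/mol, within the rule's 0.9 kcal/mol; the ranking is the same both times: the isopropoxy member lies lower at B3LYP-D3(BJ)/def2-SVP and at ωB97M-V/def2-TZVP.

How often such an estimate holds was counted on some computed cases of the class; for further cases it may hold less often.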